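`CCO[C@H:2]([O:1][CH:8]=[CH2:5])[CH:3]=[CH2:7]`

On C2 of this starting material sit an ethoxy group, the oxygen O1, a vinyl group made up of C3 and C7, and one hydrogen. C2 therefore carries two oxygens and is an acetal carbon, and it is a stereocentre as drawn. O1 carries a second vinyl group, made up of C8 and C5. C5 and C7 are both methylene ends, and C3 and C8 each bear one hydrogen. The ethoxy group is the only substituent on the reacting atoms. The molecule is `C=CO[C@H](C=C)OCC`, and with labels on the reacting atoms it is `CCO[C@H:2]([O:1][CH:8]=[CH2:5])[CH:3]=[CH2:7]`.

Six atoms take part, linked in the open chain C5, C8, O1, C2, C3, C7, with the two methylene ends at its termini. The new carbon-carbon bond C5-C7 forms between those termini, which gives a ring of six atoms at the transition state, and O1-C2 breaks. C8-O1 rises to a double bond. C2-C3 rises to a double bond as well. C5-C8 drops to a single bond, and C3-C7 drops to a single bond.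

The product is `CCO/C=C\CCC=O`, with labels `CCO/[CH:2]=[CH:3]\[CH2:7][CH2:5][CH:8]=[O:1]`. O1 and C8 end up as an aldehyde group, and C8 keeps its hydrogen. C5 and C7 are now two neighbouring methylene groups in the middle of an open chain. The ethoxy group stays on C2, which is now an alkene carbon and no stereocentre, so that end of the chain is an enol ether. As drawn, the ethoxy group on C2 and the carbon C7 on C3 stand on the same side of that double bond, the (Z) form.

As drawn, this reaction is a Claisen-type [3,3]-sigmatropic rearrangement of an allyl vinyl or allyl aryl ether, sulfide or amine; a card of that class is counted over 41 such reactions that we have computed ourselves, each with a path that joins its two ends; all of them are computed here along the path that passes through a chair-shaped saddle point and forms the new stereogenic double bond in the (Z) form, and start from a 4-substituted allyl vinyl ether. A barrier counts from the minimum at the reactant end of the path; all energies are electronic, at ωB97M-V/def2-TZVP//B3LYP-D3(BJ)/def2-SVP in the gas phase. The card's median barrier is 29.2 kcal/mol, and eight of ten of its barriers lie between 26.7 kcal/mol and 30.9 kcal/mol. The card's test on itself: each member is left out in turn and given the median of the others; the mean absolute error is 1.4 kcal/mol, and 78% of the estimates lie within two kcal/mol. Made without this reaction, the estimate is 29.0 kcal/mol. Calculated, the barrier is 29.7 kcal/mol. That lies inside the span of the card's middle eight tenths. The estimate is 0.7 kcal/mol too low; this miss is smaller than the card's mean error, 1.4 kcal/mol. At the saddle point, for C5-C7 the card's middle eight tenths run from 2.36 Å to 2.49 Å, the card's estimate is 2.44 Å, the calculated length 2.48 Å; for O1-C2 the card's middle eight tenths run from 1.90 Å to 1.97 Å, the card's estimate is 1.95 Å, the calculated length 2.01 Å. The saddle point is central, judged by how far the bond changes have come.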